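Student: I keep meeting several numbers for the barrier of one step, so which of them is the barrier?

Tutor: Start with the bonds, and read them off the reaction as drawn: `FC(F)C1(C(F)F)C[C:6](=[O+:4][O-:2])C1>>FC(F)C1(C(F)F)C[C:6]2(C1)[O:2][O:4]2`. The new bond is C6-O2. In the same step C6-O4 drops to a single bond. On the left, C6 belongs to a four-membered carbon ring, and the ring carbon across from it bears two difluoromethyl groups. O4 sits on C6 with a formal positive charge, and O2 sits on O4 with a formal negative charge. On the right both charges are gone, and C6 is shared by the four-membered ring and a new three-membered ring of one carbon and two oxygens. As drawn, from left to right, this step is a closure of a carbonyl oxide to a dioxirane.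

That much the drawing tells us. Three questions stay open. How high is the saddle point between these two structures? From which point is that height counted? What becomes of the number when the level of theory changes?

Each number needs its convention, so let us fix one: here the level is ωB97M-V/def2-TZVP//B3LYP-D3(BJ)/def2-SVP in the gas phase, energies are told in electronic energy and a barrier is measured from the reactant at its lowest located minimum, save where something else is named. On that footing, the step has a barrier of 17.0 kcal/mol above the reactant at its lowest located minimum, in electronic energy at ωB97M-V/def2-TZVP//B3LYP-D3(BJ)/def2-SVP in the gas phase.

Now the starting point. The left side of this reaction is one molecule, and the path itself also reaches a minimum on that side, which gives a starting point of its own. Counted from there, the calculation arrives at a barrier of 17.0 kcal/mol above the minimum at the reactant end of the path, in electronic energy at ωB97M-V/def2-TZVP//B3LYP-D3(BJ)/def2-SVP in the gas phase.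

Next comes the level of theory, with the structures held fixed. Keeping the structures of the saddle point and of the minima on both sides as B3LYP-D3(BJ)/def2-SVP gave them, the barrier in electronic energy above the reactant at its lowest located minimum in the gas phase is 19.5 kcal/mol at B3LYP-D3(BJ)/def2-SVP, 19.8 kcal/mol at PBE0-D3(BJ)/def2-TZVP, 19.5 kcal/mol at ωB97X-D/6-311+G(d,p), 20.1 kcal/mol at ωB97X-D/def2-SVP and 17.0 kcal/mol at ωB97M-V/def2-TZVP. Three of these levels can also be set directly beside the level that produced the geometries. For the first comparison, in electronic energy in the gas phase, the change from B3LYP-D3(BJ)/def2-SVP to PBE0-D3(BJ)/def2-TZVP//B3LYP-D3(BJ)/def2-SVP moves the barrier, counted from the reactant at its lowest located minimum, by 0.3 kcal/mol: the two values count as about the same. In the second, in electronic energy in the gas phase, the change from B3LYP-D3(BJ)/def2-SVP to ωB97X-D/6-311+G(d,p)//B3LYP-D3(BJ)/def2-SVP moves the barrier, counted from the reactant at its lowest located minimum, by 0.0 kcal/mol: the two values count as about the same. In the third, in electronic energy in the gas phase, the change from B3LYP-D3(BJ)/def2-SVP to ωB97X-D/def2-SVP//B3LYP-D3(BJ)/def2-SVP moves the barrier, counted from the reactant at its lowest located minimum, by 0.6 kcal/mol: the two values count as about the same.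

So each figure you met belongs to its own count, and you can now name the count behind it. Where does the step lead?

The step has a reaction energy that comes to -23.2 kcal/mol between the minima at the two ends of the path, in electronic energy at B3LYP-D3(BJ)/def2-SVP in the gas phase. It has a reaction energy that comes to -27.2 kcal/mol between the minima at the two ends of the path, in electronic energy at ωB97M-V/def2-TZVP//B3LYP-D3(BJ)/def2-SVP in the gas phase.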